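`COC(=O)[CH:7]=[N+:4]=[N-:2].CCS(=O)(=O)[C:6]#[N:1]`

Which bonds have to be made and which have to be broken or reduced in order, from C7-C6 and N2-N1 to C7-N4 and C6-N1, in the reaction `COC(=O)[CH:7]=[N+:4]=[N-:2].CCS(=O)(=O)[C:6]#[N:1]>>CCS(=O)(=O)[C:6]1=[N:1][N:2]=[N:4][C@@H:7]1C(=O)OC`, and what does the calculation say of its barrier?

As drawn, from left to right, this step is a 1,3-dipolar cycloaddition of a diazo compound to a nitrile.

The diazo compound is methyl diazoacetate, `COC(=O)[CH:7]=[N+:4]=[N-:2]`. Its chain of three atoms runs from C7 through N4 to N2, each link drawn as a double bond, with a formal positive charge on N4 and a formal negative charge on N2. C7 carries one hydrogen and the methyl ester group, joined through the carbonyl carbon of the ester. The nitrile is ethanesulfonyl cyanide, `CCS(=O)(=O)[C:6]#[N:1]`. Its cyano group is C6 triple-bonded to N1, and C6 is joined directly to the sulfur of the sulfonyl group, which bears two oxygens and an ethyl group.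

Two bonds form. C7-C6 forms between the carbon of the diazo compound and the nitrile carbon, and N2-N1 forms between the end nitrogen of the diazo unit and the nitrile nitrogen. C7-N4 drops to a single bond. C6-N1 drops to a double bond. N4-N2 is drawn as a double bond in both the diazo compound and the product. None of these bonds breaks, and every atom of both molecules stays in the product.

The product, `CCS(=O)(=O)[C:6]1=[N:1][N:2]=[N:4][C@@H:7]1C(=O)OC`, is a five-membered ring of C6, N1, N2, N4 and C7 with no formal charges. In it C6 bears the sulfonyl group, and C7 bears the hydrogen and the methyl ester group and is drawn as a stereocentre.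

In this class two molecules meet at the saddle point; level, geometries and harmonic frequencies: B3LYP-D3(BJ)/def2-SVP, gas phase; both barriers count from the separated molecules. Added here is the change in zero-point energy, the energy that a molecule's vibrations keep even at absolute zero. A correction of +1.2 kcal/mol leads from 3.6 kcal/mol in electronic energy to 4.8 kcal/mol with zero-point energy. Over 47 counted reactions of the class: a median of +1.4 kcal/mol, +0.9 kcal/mol to +1.8 kcal/mol for four in five. What to try on a further reaction of the class: add 1.4 kcal/mol, allow a margin of 0.5 kcal/mol; at least four cases in five stayed inside that. Here: 3.6 kcal/mol plus 1.4 kcal/mol makes 5.0 kcal/mol, against 4.8 kcal/mol computed: 0.2 kcal/mol apart, inside the margin.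

How often such an estimate holds was counted on some computed cases of the class; for further cases it may hold less often.

With the geometries unchanged, a better level, ωB97M-V/def2-TZVP, gives this step an electronic barrier of 12.0 kcal/mol.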